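What did the forecaster have in front of it, and what was hidden? It had the two drawn molecules, the list of bonds that change, and the method; it had no computed energy, length or bond order. The reaction is `C/[CH:5]=[CH:6]/N.C[C:8](=[NH:9])[CH3:4]>>C[C:8]([NH:9][CH:5](C)[CH2:6]N)=[CH2:4]`, and partner A is `C[C:8]([CH3:4])=[NH:9]`, which bears H4, C4, C8 and N9, and partner B is `C/[CH:5]=[CH:6]/N`, which bears C5 and C6. As drawn, C4-H4 breaks, H4-C6 forms and N9-C5 forms. The reacting atoms H4, C4, C8, N9, C5 and C6 make up a ring of six atoms at the transition state.

From these structures the forecaster reasoned that the imine nitrogen and the carbon it must bond to are both the electron-rich ends of their double bonds. It reasoned that the amino group and the methyl groups would give the developing polarity no help. Transfers of this type between plain partners should already demand much heat, and the forecaster expected the pairing of two donors to push the barrier up further. On the balance of bonds, the forecaster thought that what is spent and what is won should roughly cancel, so it expected a saddle point near the middle of the path. The carbon-hydrogen bond was expected to be stretched but still intact there, and the new nitrogen-carbon bond was expected to be still long.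

What has to be known first is the geometry, and within it the hydrogen that moves. The optimised path starts with C4-H4 at 1.10 Å at the reactant end of the path, and at the saddle point the same bond appears as C4-H4 at 1.40 Å at the transition state. On this length, the forecast of 1.40 Å for C4-H4 was exactly right, which counts as a hit. Where is the hydrogen with respect to its new carbon? The structure has H4-C6 at 1.38 Å, to be set beside H4-C6 at 1.10 Å at the product end of the path.

How close have nitrogen and carbon come? The calculation places N9-C5 at 2.04 Å at the transition state, against N9-C5 at 1.46 Å at the product end of the path. The blind forecast of 2.05 Å for N9-C5 at the transition state was 0.01 Å too long, which counts as a hit.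

Lengths alone do not say how much bonding is there, and for that a definition is needed: the charges are IAO charges and the bond orders are of Wiberg's kind, in the IAO basis, at B3LYP-D3(BJ)/def2-SVP. With that settled, C4-H4 has covered 53% of the way to its product bond order at the transition state. For the hydrogen's new bond, H4-C6 has covered 48% of the way to its product bond order, and for the heavy-atom bond, N9-C5 has covered 44% of the way to its product bond order. Across the set, on average the three forming and breaking bonds stand at 48% of their change in bond order. Regarding the place of the saddle point on the path, the blind forecast that the transition state would be central holds: the saddle point is central.

Which motion carries the system over the top? The saddle point has a single imaginary frequency of 1456i cm-1. In that mode, of the stretching of the three forming and breaking bonds in the imaginary mode, H4-C6 makes up 51%; of the stretching of the three forming and breaking bonds in the imaginary mode, C4-H4 makes up 48%.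

Only now does the question of height make sense, and it needs a convention: energies are given in electronic energy at ωB97M-V/def2-TZVP//B3LYP-D3(BJ)/def2-SVP in the gas phase, unless something else is named, and a barrier is counted from the separated molecules. What does it cost to bend each molecule into its shape at the saddle point? Here the electronic distortion energy of partner A at B3LYP-D3(BJ)/def2-SVP in the gas phase, 35.5 kcal/mol, is larger than that of partner B, 21.9 kcal/mol. Set against these costs is an electronic interaction energy of -20.7 kcal/mol between the two distorted partners at the transition state at B3LYP-D3(BJ)/def2-SVP in the gas phase. At the level of the geometry the climb comes out as a 36.8 kcal/mol barrier in electronic energy above the separated molecules at B3LYP-D3(BJ)/def2-SVP in the gas phase. The single-point energy on that geometry yields a 43.6 kcal/mol barrier in electronic energy above the separated molecules at ωB97M-V/def2-TZVP//B3LYP-D3(BJ)/def2-SVP in the gas phase. As to the height, the blind forecast of 42.0 kcal/mol for the barrier in electronic energy above the separated molecules at ωB97M-V/def2-TZVP//B3LYP-D3(BJ)/def2-SVP in the gas phase was 1.6 kcal/mol too low, which counts as a hit.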